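Question: how high is the barrier, how long are the two forming bonds at the saddle point, and where on the path does the transition state lie when `[CH2-:5]/[N+:1](C)=[CH:9]\C#N` adds to `C[C:7]#[C:2]SC` to give `CSC1=C(C)CN(C)[C@H]1C#N`?

On seeing the structures, the forecaster thought of a cycloaddition of a three-atom dipole across a triple bond. The drawn structures show what must happen. Partner A is `[CH2-:5]/[N+:1](C)=[CH:9]\C#N`, which bears N1, C5 and C9, and partner B is `C[C:7]#[C:2]SC`, which bears C2 and C7. In partner A the nitrogen N1 carries a methyl group and stands between two carbon ends: C5 is a plain methylene end with the formal negative charge, and C9 bears the cyano group. In partner B the triple bond joins C2, which bears the methylthio group, to C7, which bears a methyl group. C9-C2 forms and C5-C7 forms, so a five-membered ring closes, the N1-C9 double bond drops to a single bond, and the product keeps a double bond between the two former alkyne carbons.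

The forecaster reasoned that the electron density of the dipole would sit mainly on C5, since the cyano group should pull density away from C9, a premise that is probably mistaken, as the cyano group stabilises negative charge on C9. It reasoned that the sulfur lone pair would feed into the triple bond, and that sulfur could also steady negative charge growing on C2. The forecaster argued that charge arising at C2 would spread onto sulfur while, on that premise about the dipole, the N1 and C9 part should keep its iminium character. From this the forecaster expected unequal distances at the saddle point, with C9-C2 expected to be the longer of the two.

For the barrier, the forecaster thought that dipoles of this kind should react readily with plain alkynes. It reasoned that the alkyne would be only weakly activated, that the cyano group should damp the dipole somewhat, and that closing a ring from two molecules would cost entropy. The forecaster judged the dipole to be very reactive and expected the reaction to release much free energy. For that reason the saddle point should come early, and both forming bonds should still be long there.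

Now the calculation, beginning with geometry. The optimised saddle point has a single imaginary frequency of 319i cm-1, and its motion can be split between the two new contacts: of the stretching of the two forming bonds in the imaginary mode, C5-C7 makes up 71%. The contact at the cyano-bearing end comes out as C9-C2 measuring 2.56 Å at the transition state. On this distance, the forecast of 2.50 Å for C9-C2 came out 0.06 Å too short, which counts as a hit. The contact at the methylene end is found as C5-C7 measuring 2.31 Å. The forecast of 2.20 Å for C5-C7 came out 0.11 Å too short, which counts as a hit. For scale, the finished ring has C9-C2 measuring 1.52 Å at the product end of the path and C5-C7 measuring 1.51 Å.

The next question is how far the bonding itself has come. As to the quantities used, charges are IAO charges and bond orders are Wiberg bond orders in the IAO basis, at B3LYP-D3(BJ)/def2-SVP. At the saddle point the analysis finds C9-C2 with a bond order of 0.18 at the transition state and C5-C7 with a bond order of 0.26. The alkyne bond and the ylide bond are described by C2-C7 with a bond order of 2.45 and C5-N1 with a bond order of 1.38. Between the molecules, partner A has given up 0.11 e of charge at the transition state. On average the two forming bonds stand at 22% of their change in bond order at the transition state. Concerning the place of the saddle point on the path, the blind forecast that the transition state would be early holds: this is an early transition state.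

Energies remain. By convention, barriers are counted from the complex of the two partners; unless something else is named they are given in free energy (low modes after Grimme, 1 atm), in the gas phase, at ωB97X-D/def2-TZVP//B3LYP-D3(BJ)/def2-SVP. The ring closure is accompanied by a reaction energy of -61.9 kcal/mol in free energy (low modes after Grimme, 1 atm) between the minima at the two ends of the path at ωB97X-D/def2-TZVP//B3LYP-D3(BJ)/def2-SVP in the gas phase. The climb to the saddle point is a barrier in free energy (low modes after Grimme, 1 atm) above the complex of the two partners at ωB97X-D/def2-TZVP//B3LYP-D3(BJ)/def2-SVP in the gas phase that comes to 13.9 kcal/mol. Set against that value, the blind forecast of 18.0 kcal/mol for the barrier in free energy (low modes after Grimme, 1 atm) above the complex of the two partners at ωB97X-D/def2-TZVP//B3LYP-D3(BJ)/def2-SVP in the gas phase came out 4.1 kcal/mol too high.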